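Question: in `C[C:7]#[N+:8][CH2-:5].COc1cccc([C:4]#[C:3]C)c1>>COc1cccc([C:4]2=[C:3](C)[C:7](C)=[N:8][CH2:5]2)c1`, which bonds change, how high is the barrier of this step, and what does that say for a next step of its class?

The step drawn here, read from left to right, is a 1,3-dipolar cycloaddition of a nitrile ylide to an alkyne.

Two bonds have to be made, C7-C3 and C5-C4, and the drawing breaks no bond outright. C3-C4 drops from a triple to a double bond, while C7 and N8, joined by a triple bond in the ylide, are joined by a double bond in the product. In the ylide, C7 carries a methyl group, and N8, with the formal positive charge, links C7 to C5, a methylene carbon with the formal negative charge. In the alkyne, C3 carries a methyl group and C4 carries an aryl ring, a benzene ring with a methoxy group meta to the alkyne. C7 of the ylide meets the methyl-bearing alkyne carbon C3, and the methylene carbon C5 meets the aryl-bearing carbon C4. The product has a new five-membered ring, made of C3, C4, C5, N8 and C7 and free of formal charge, in which the methyl group stands on C3, the aryl ring on C4, and the methylene C5 between N8 and C4.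

The geometries come from B3LYP-D3(BJ)/def2-SVP; the barriers, electronic energies in the gas phase, count from the separated molecules. From M06-2X/def2-TZVP to ωB97M-V/def2-TZVP this step's barrier goes from 10.2 kcal/mol to 9.6 kcal/mol: by -0.6 kcal/mol. That move has a median of -0.4 kcal/mol in its class (143 steps computed alike) and runs from -0.7 kcal/mol to 0.0 kcal/mol in eight of ten: this step lies inside that span. A small median move, -0.4 kcal/mol: the allowance is what to mind; for a next step of this class computed alike, add the class's median to its barrier at M06-2X/def2-TZVP and allow 0.4 kcal/mol either way for the barrier at ωB97M-V/def2-TZVP: in the class itself that held for eight of ten or more of the steps. With nothing added this step's barriers at M06-2X/def2-TZVP and at ωB97M-V/def2-TZVP lie 0.6 kcal/mol apart; the sum with the median, 9.8 kcal/mol, is 0.2 kcal/mol off, within the allowance. The 143 steps counted include this step.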